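Notes to self on this ring. Start from the drawing: `O=[S:4]1(=O)[CH2:9][CH:3]=[CH:2][C@@H:1]1C1CC1` is a five-membered ring of S4, C1, C2, C3 and C9. S4 carries two oxygens and is bonded to both C1 and C9. C1 bears the cyclopropyl group and one hydrogen, and it is a stereocentre. C9 is a plain methylene. C2 and C3 share the ring's double bond, with C2 next to C1 and C3 next to C9. The one substituent on the ring carbons therefore sits right beside sulfur, on a carbon that has to let go of it.

The two reactions, written out, are `O=[S:4]1(=O)[CH2:9][CH:3]=[CH:2][C@@H:1]1C1CC1>>O=[S:4]=O.C1CC1/[CH:1]=[CH:2]/[CH:3]=[CH2:9]` and `O=[S:4]1(=O)[CH2:9][CH:3]=[CH:2][C@@H:1]1C1CC1>>O=[S:4]=O.C1CC1/[CH:1]=[CH:2]\[CH:3]=[CH2:9]`. Both begin at the same ring, and both release sulfur dioxide, `O=[S:4]=O`. C9-S4 breaks and C1-S4 breaks. C9-C3 rises to a double bond, C2-C1 rises to a double bond, and C3-C2 drops to a single bond. The cyclopropyl ring stays whole and stays on C1, which ends up at one terminus of the diene, while C9 becomes the methylene end at the other. The same bonds change on both paths. The fork lies in the name of the diene that comes away: the E-alkene `C=C/C=C/C1CC1` or the Z-alkene `C=C/C=C\C1CC1`.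

Which way does the group go? The forecaster reasoned that C1 and C9 would rotate as the ring opens. The forecaster pictured the E-alkene path as an outward swing of the cyclopropyl group, away from the forming diene. On the Z-alkene path the group would have to swing inward and, the forecaster mistakenly thought, pass close to the hydrogen on C3; that hydrogen points outward, and the one in the way is on C9. The forecaster argued that this inward passage would carry a price that the outward swing would avoid. Electronically the two paths should be alike. The forecaster expected that the E-alkene path would have the lower barrier. The forecaster guessed a size for the gap as well. The forecaster reasoned that this gap would come from the inward passage.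

What follows is electronic energy at ωB97M-V/def2-TZVP on geometries from B3LYP-D3(BJ)/def2-SVP in the gas phase wherever nothing else is named, with each barrier counted from the reactant at its lowest located minimum. On the order of the two paths: the blind forecast that the E-alkene path would have the lower barrier holds: the barrier in electronic energy above the reactant at its lowest located minimum at ωB97M-V/def2-TZVP//B3LYP-D3(BJ)/def2-SVP in the gas phase on the E-alkene path, 30.5 kcal/mol, is lower than that on the Z-alkene path, 36.0 kcal/mol. The blind forecast of 3.0 kcal/mol for the gap by which the E-alkene path would lie below the other, both barriers taken in electronic energy above the reactant at its lowest located minimum at ωB97M-V/def2-TZVP//B3LYP-D3(BJ)/def2-SVP in the gas phase, came out 2.5 kcal/mol too small.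

Now the saddle points themselves, and how far each carbon has moved from sulfur. Bond orders are Wiberg bond orders in the IAO basis, at B3LYP-D3(BJ)/def2-SVP. The E-alkene structure has C9-S4 at 2.20 Å and C1-S4 at 2.40 Å at the E-alkene transition state. The Z-alkene structure has C9-S4 at 2.21 Å and C1-S4 at 2.46 Å at the Z-alkene transition state. For the position along each path, the transition state is central in both paths.

With both structures in view, the verdict can go down. The E-alkene path is favoured over the Z-alkene path, of the paths computed. The barrier in electronic energy above the reactant at its lowest located minimum at ωB97M-V/def2-TZVP//B3LYP-D3(BJ)/def2-SVP in the gas phase of the E-alkene path lies 5.5 kcal/mol below that of the Z-alkene path.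

What separates the two structures? Start with the bond to the carbon that carries the cyclopropyl group: C1-S4 at the Z-alkene transition state, 2.46 Å, is longer than that bond at the E-alkene transition state, 2.40 Å. Across the remaining measures, the two paths are about the same in the C9-S4 distance, the share of its change in bond order that C9-S4 has made and the share of its change in bond order that C1-S4 has made, all at the transition state.

Then the far end of each path, with sulfur dioxide and the diene fully apart. For the two product sides, the reaction energy in electronic energy between the separate, relaxed molecules of the two sides at ωB97M-V/def2-TZVP//B3LYP-D3(BJ)/def2-SVP in the gas phase on the Z-alkene path, 16.9 kcal/mol, is higher than that on the E-alkene path, 15.8 kcal/mol.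

One final pair of barriers goes in these notes, for comparison with the pair above: the barrier in electronic energy above the reactant at its lowest located minimum at B3LYP-D3(BJ)/def2-SVP in the gas phase on the Z-alkene path, 21.5 kcal/mol, is higher than that on the E-alkene path, 17.2 kcal/mol.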